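`C=[C:1](/[N:8]=[CH:9]\C)[CH:7]=O`

C7-C9 has to form and C1-C7 has to break in the step `C=[C:1](/[N:8]=[CH:9]\C)[CH:7]=O>>C=[C:1]=[N:8][CH:9](C)[CH:7]=O`. By its class are meant the steps of two public data sets, computed anew, that share its pattern of bonds formed, broken and changed in order between the same elements.

The reactant `C=[C:1]([CH:7]=O)/[N:8]=[CH:9]\C` is an open-chain molecule with no ring, and its branching point is C1. This carbon carries a terminal methylene group through a double bond, the formyl carbon C7 through a single bond, and the nitrogen N8 through a single bond. N8 bears no hydrogen and has two neighbours, C1 and C9, with its double bond on the side of C9. C9 is an imine carbon bearing one hydrogen and one methyl group. C7 bears one hydrogen and the carbonyl oxygen, and neither of these changes its place on C7 in the step as drawn. The formyl group as a whole shifts from one end of the chain C1, N8, C9 to the other end. The methylene group remains on C1, and the methyl group and the hydrogen remain on C9. Reactant and product are uncharged isomers, so nothing is added or lost. C1-N8 rises to a double bond, and C9-N8 drops to a single bond. At the saddle point the reacting atoms C1, C7, C9 and N8 form a ring of four atoms. The product `C=[C:1]=[N:8][CH:9](C)[CH:7]=O` is a ketenimine: C1 now stands between two double bonds, one to the methylene carbon and one to N8, and C9 is now a saturated carbon bearing four different substituents, with the formyl group new among them.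

On geometries from B3LYP-D3(BJ)/def2-SVP throughout: electronic energies in the gas phase, with barriers from the minimum at the reactant end of the path. Between B3LYP/def2-SVP and B3LYP-D3(BJ)/def2-SVP this step's barrier moves by +0.3 kcal/mol: from 76.8 kcal/mol to 77.1 kcal/mol. That move has a median of -0.6 kcal/mol in its class (135 steps computed alike) and runs from -1.4 kcal/mol to +0.3 kcal/mol in eight of ten: this step lies at the upper edge of that span. The barrier at B3LYP/def2-SVP with the class's median added came within 0.9 kcal/mol of the barrier at B3LYP-D3(BJ)/def2-SVP in eight of ten or more of these steps: allow for as much on a next step of the class. On this step itself 76.8 kcal/mol with the median added gives 76.2 kcal/mol, 0.9 kcal/mol from the 77.1 kcal/mol at B3LYP-D3(BJ)/def2-SVP: within that allowance; with nothing added the two barriers lie 0.3 kcal/mol apart; this step is itself among the 135 steps counted.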